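How far along its path does the saddle point of this step lie, `FC(F)[C:4]#[N+:2][S-:6].CC(=O)O[CH:9]=[C:5](C)C>>CC(=O)O[C@H:9]1[C:4](C(F)F)=[N:2][S:6][C:5]1(C)C`, and where does that place it among steps of its own class?

Let us start with the bonds. Two bonds have to be made, C4-C9 and S6-C5, and two bonds change their order, C4-N2 and C9-C5. The step drawn here, read from left to right, is a 1,3-dipolar cycloaddition of a nitrile sulfide to an alkene.

Now take the two molecules in turn. The left-hand one, `FC(F)[C:4]#[N+:2][S-:6]`, is a chain of three reacting atoms: C4, N2 and S6. C4 is triply bonded to N2, and N2 is singly bonded to S6. As drawn, N2 carries a formal positive charge and S6 a formal negative charge. C4 bears a difluoromethyl group, a carbon with two fluorine atoms and one hydrogen.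

Its partner, `CC(=O)O[CH:9]=[C:5](C)C`, is an alkene with a double bond between C9 and C5. C9 carries one hydrogen and an acetoxy group, attached through the ester oxygen. C5 carries two methyl groups and has no hydrogen of its own.

Next, follow the atoms across the arrow. C4 becomes bonded to C9, and S6 becomes bonded to C5, so each end of the three-atom chain reaches one end of the alkene. C4-N2, a triple bond on the left, is a double bond on the right. C9-C5 drops to a single bond. Nothing breaks outright: N2 stays joined to both C4 and S6, and C9 stays joined to C5. The formal charges on N2 and S6 are gone from the drawn product.

The product, `CC(=O)O[C@H:9]1[C:4](C(F)F)=[N:2][S:6][C:5]1(C)C`, holds a five-membered ring of three carbons, one nitrogen and one sulfur. Going round it, C4 is doubly bonded to N2, N2 is bonded to S6, S6 to C5, C5 to C9, and C9 back to C4. Every substituent stays on its atom: the difluoromethyl group on C4, the acetoxy group and the hydrogen on C9, and both methyl groups on C5. C9 is drawn as a stereocentre with one configuration. The new bond C4-C9 joins the carbon bearing the difluoromethyl group to the carbon bearing the acetoxy group. The new bond S6-C5 joins the sulfur to the carbon bearing the two methyl groups.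

Counted from the complex of the two partners, the energies are electronic, at B3LYP-D3(BJ)/def2-SVP in the gas phase; how far a bond has come is measured by the share made of its change in Wiberg bond order from end to end of the path. The barrier comes to 14.8 kcal/mol, the reaction energy to -35.5 kcal/mol. The saddle point has C4-C9 at 2.21 Å (bond order 0.30) and S6-C5 at 2.85 Å (bond order 0.22). 28%: so far, on the mean, the two forming bonds have come at the saddle point; over 410 steps of the class, computed alike, the median is 27%, and the middle eight tenths run from 22% to 32%: this step lies inside that span. Cut in two at their median reaction energy, -33.6 kcal/mol, these steps part so: the more downhill half has its saddle points at a median of 26%, the other half at 29%: in this class the bonds have come less far at the saddle points of the more downhill steps; this step is of the more downhill half. Beside two other classes computed alike, from the most downhill on, each with its median reaction energy and the median of how far the bonds have come at its saddle points: this step's class, 410 steps: -33.6 kcal/mol, 27%; a loss of carbon dioxide from a beta-lactone ([2+2] cycloreversion to an alkene), 142 steps: -14.7 kcal/mol, 59%; a loss of carbon monoxide from a pyrrole-2,3-dione to an imidoylketene, 49 steps: +39.7 kcal/mol, 75%. This step's reaction energy is better taken from ωB97M-V/def2-TZVP, which on the same geometries gives -46.3 kcal/mol. At ωB97M-V/def2-TZVP the median reaction energy for this step's class would be about -44 kcal/mol in place of -33.6 kcal/mol. At ωB97M-V/def2-TZVP the median reaction energy for the loss of carbon monoxide from a pyrrole-2,3-dione to an imidoylketene would be about +31 kcal/mol in place of +39.7 kcal/mol.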